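How high is the climb in `[CH:3](=[CH2:6])COc1c(O)c(cc(NS(=O)(=O)C)[c:1]1)C(=O)NCc1ccc(F)cc1>>c1c(CNC(c2c(c3[c:1]([CH2:6][CH:3]CO3)c(c2)NS(=O)(=O)C)O)=O)ccc(c1)F`? Read left to right, the step is a six-membered ring closure by an aryl radical onto an allyl group.

Reading the drawing: C1 is a ring carbon carrying the unpaired electron. One neighbour of C1 bears the allyl ether oxygen, and the other bears the nitrogen of the methanesulfonamide group. Further round the ring sit a hydroxyl group and a fluorobenzyl amide. From the ether oxygen the chain runs through a methylene carbon to C3 and on to the terminal carbon C6, with C3 and C6 doubly bonded.

In the product, C6-C1 is a new bond, C6-C3 turns into a single bond, and the unpaired electron sits on C3. Nothing is drawn as breaking. Note to self: the new bond goes to the terminal carbon, and the ether oxygen and its methylene carbon become ring members.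

Two questions for the geometry. How long is the new bond at the transition state, and how much has the double bond stretched there? For comparison, the double bond has C6-C3 at 1.32 Å at the path's reactant end. The optimised structure between the two sides has C6-C1 at 2.31 Å at the saddle, next to C6-C3 at 1.35 Å in the transition state. The closed ring has C6-C1 measuring 1.51 Å at the path's product end, with a C6-C3 distance of 1.48 Å at the product end.

Now for the energy: the zero is the minimum on the reactant side, with gas-phase free energy (298 K and 1 atm, low modes after Grimme). The origin of both energies and geometries is a neural network potential, OrbMol v2. The step faces a 6.5 kcal/mol barrier. And where does the step come out? The calculation yields a reaction energy of -36.8 kcal/mol, between the path's two minima. The barrier belongs to a single initial conformer. The potential was fitted to ωB97M-V in def2-TZVPD.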